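`[CH:6]#[C:5][C@@H:7]1[NH:1][CH2:4]1`

What sits on and next to the atoms that react? The molecule on the left is a neutral three-membered ring of N1, C4 and C7. N1 bears one hydrogen, C4 is a methylene carbon, and C7 bears one hydrogen and an ethynyl group, attached through C5 and ending in C6, a carbon with one hydrogen: `[CH:6]#[C:5][C@@H:7]1[NH:1][CH2:4]1>>[CH:6]1=[C:5]=[CH:7][NH:1][CH2:4]1`.

What is called its class here: steps of two public data sets, computed anew, whose bonds form, break and change in order between the same elements and in the same pattern as this one's.

Which bond of the small ring is given up? C7-C4 breaks. This is the one carbon-carbon bond of the ring, and N1 stays attached to both C4 and C7. The methylene carbon C4 therefore parts from the carbon that carries the ethynyl group.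

Where does that methylene carbon go? It goes to the far end of the ethynyl group: C6-C4 forms. C7 and C6 are separated by C5, so C4 passes from one end of this three-carbon chain to the other, and no hydrogen changes its place in the drawings.

What becomes of the triple bond? C6-C5 is drawn as a triple bond on the left and as a double bond on the right. C6 is now bonded to C4 as well as to C5 and its hydrogen.

What is new in the product? It has a five-membered ring, made up of N1, C4, C6, C5 and C7, and the whole three-carbon chain now lies within that ring. C5 bears no hydrogen and stands between two double bonds, one to C6 and one to C7, and C7 now bears no substituent apart from its hydrogen.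

Electronic energies in the gas phase, barriers from the minimum at the reactant end of the path; both levels on geometries from B3LYP-D3(BJ)/def2-SVP.

77.1 kcal/mol at B3LYP/def2-SVP, 76.3 kcal/mol at B3LYP-D3(BJ)/def2-SVP: this step's barrier moves by -0.8 kcal/mol between the two. That move has a median of -0.9 kcal/mol in its class (32 steps computed alike) and runs from -1.7 kcal/mol to -0.5 kcal/mol in eight of ten: this step lies inside that span. Add the class's median to a barrier at B3LYP/def2-SVP: in eight of ten or more of these steps the sum lay within 0.8 kcal/mol of the barrier at B3LYP-D3(BJ)/def2-SVP; on a next step of the class allow for as much. For this step the sum is 76.2 kcal/mol and the barrier at B3LYP-D3(BJ)/def2-SVP 76.3 kcal/mol: 0.1 kcal/mol apart, within the allowance; without the median added the miss is 0.8 kcal/mol; this step is one of the 32 steps counted.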